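How far along its path does the saddle point of this step lie, and does this step go with the others of its class?

Let us begin with the drawing and with what sits on and beside the atoms that react: `C[C:9]1=[C:7](c2ccccc2)[N:2](C)[C:3](=[O:4])[C:8]1=O>>C[C:9](/[C:7](c1ccccc1)=[N:2]/C)=[C:8]=O.[C-:3]#[O+:4]`. The step drawn here, read from left to right, is a loss of carbon monoxide from a pyrrole-2,3-dione to an imidoylketene.

Take the molecule on the left, `C[C:9]1=[C:7](c2ccccc2)[N:2](C)[C:3](=[O:4])[C:8]1=O`, atom by atom. Its ring has five members, four carbons and one nitrogen. N2 carries a methyl group and is bonded to C3 and C7. C7 carries a phenyl group and stands in a double bond to C9. C9 carries a methyl group and is bonded to C8. C3 and C8 are both carbonyl carbons, and they are bonded to each other, so the two carbonyl groups sit side by side in the ring. C3 has O4 as its carbonyl oxygen and bears no other group. C8 likewise bears only its oxygen. Beside C3 stands N2 with its methyl group, and beside C8 stands C9 with its methyl group.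

Now the bonds. Two bonds break in this step: N2-C3 and C3-C8. These are the two bonds that tie C3 into the ring, so C3 leaves with O4 as `[C-:3]#[O+:4]`. C3-O4 rises to a triple bond, and the drawing puts a formal negative charge on C3 and a formal positive charge on O4. No new bond forms between atoms that were apart.

What remains of the ring is an open chain, `C/[N:2]=[C:7](/[C:9](C)=[C:8]=O)c1ccccc1`, running through N2, C7, C9 and C8. Along this chain the bonds change their order. N2-C7 rises to a double bond. C9-C7 drops to a single bond. C8-C9 rises to a double bond, so C8 ends up with two double bonds, one to C9 and one to its oxygen. The substituents stay where they were: the methyl group on N2, the phenyl group on C7 and the methyl group on C9.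

How far a bond has come means the share that it has made of its change in Wiberg bond order between the path's two ends; energies are electronic, at B3LYP-D3(BJ)/def2-SVP, in the gas phase, counted from the minimum at the reactant end of the path. The barrier comes to 50.7 kcal/mol, the reaction energy to +41.9 kcal/mol. The saddle point has N2-C3 at 2.10 Å (bond order 0.31) and C3-C8 at 2.30 Å (bond order 0.22). There the two breaking bonds have come 74% of their way on the mean; in its class, 49 steps computed alike, the median is 75% and eight of ten lie between 71% and 78%: this step lies inside that span. Up to a reaction energy of +39.7 kcal/mol, their median, these steps make up the less uphill half, with saddle points at a median of 73%; the other half at 75%: in this class the bonds have come less far at the saddle points of the less uphill steps; this step is of the more uphill half. Beside two other classes computed alike, from the most downhill on, each with its median reaction energy and the median of how far the bonds have come at its saddle points: 149 steps of the kind a 1,3-dipolar cycloaddition of a nitrile imine to an alkyne: -107.9 kcal/mol, 15%; 415 steps of the kind a 1,3-dipolar cycloaddition of a nitrone to an alkene: -20.9 kcal/mol, 39%; this step's own class, 49 steps: +39.7 kcal/mol, 75%. A next step of this step's class has 4 points to allow for around the class's median: eight of ten or more of its steps keep within that; less far the less uphill that next step is. This step's reaction energy is better taken from ωB97M-V/def2-TZVP, which on the same geometries gives +32.8 kcal/mol. At ωB97M-V/def2-TZVP the median reaction energy for this step's class would be about +31 kcal/mol in place of +39.7 kcal/mol.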